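The forecaster thought first of the new ring that these two molecules should close. You see the same two structures here, drawn as one step: `CO[c:6]1[cH:7][cH:3]o[cH:1]1.Brc1ccc(C[CH:5]=[O:8])cc1>>CO[C:6]1=[CH:7][C@@H:3]2O[C@H:1]1[C@@H:5](Cc1ccc(Br)cc1)[O:8]2`. The step drawn here, read from left to right, is a hetero-Diels-Alder reaction of a diene with a heterodienophile. Partner A is `CO[c:6]1[cH:7][cH:3]o[cH:1]1`, which bears C1, C3, C6 and C7, and partner B is `[O:8]=[CH:5]Cc1ccc(Br)cc1`, which bears C5 and O8.

Read the drawing with me for a moment. Partner A is a ring of five atoms with one oxygen in it, and C1 and C3 are the two carbons joined to that oxygen. C6 is bonded to C1 and carries the methoxy group, and C7 links C6 to C3. Partner B ends in an aldehyde group, with C5 as its carbon and O8 as its oxygen, and a methylene group joins C5 to a benzene ring that carries bromine. Which bonds must change? Two bonds form, C1-C5 and C3-O8. C5-O8 drops to a single bond. C1-C6 and C7-C3 drop to single bonds, and C6-C7 rises to a double bond. In the product the ring oxygen still bridges C1 and C3, and C5 and O8 now span the same two atoms.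

What can you say with no computer at hand? The forecaster reasoned that the methoxy group on C6 would make C1 the most nucleophilic carbon of the diene. It expected C5 to be the electrophilic end of the aldehyde. The forecaster concluded that C1-C5 should form first and be well advanced at the transition state. It expected C3-O8 to lag and to stay long, since both atoms there would be electron-rich ends.

And the height of the climb? The forecaster reasoned that a furan would be a reluctant diene and that a plain aldehyde would be a weak partner. It expected a hard climb even with the methoxy group in place.

What about the look of the transition state? The forecaster concluded that one bond advanced and the other barely begun would make a central transition state overall.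

Now to the calculation, one question at a time. What does the saddle point look like? The reacting atoms form a ring of six atoms there, on the exo path. The optimised structure has a single imaginary frequency of 396i cm-1, and the path runs in one stage.

Take C1-C5 as your starting bond. In the optimised structure you find C1-C5 measuring 1.80 Å at the transition state, against C1-C5 measuring 1.57 Å at the product end of the path. The blind forecast of 2.02 Å for C1-C5 at the transition state proved 0.22 Å too long.

Now look at the oxygen end of the new ring. The computed geometry has C3-O8 measuring 2.12 Å, against C3-O8 measuring 1.45 Å at the product end of the path. The blind forecast of 2.65 Å for C3-O8 at the transition state proved 0.53 Å too long.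

A word on terms before we go on: by bond order is meant the Wiberg bond order in the IAO basis, by charge the IAO charge, at B3LYP-D3(BJ)/def2-SVP. How far has each forming bond come? At the saddle point you read C1-C5 with a bond order of 0.65 at the transition state and C3-O8 with a bond order of 0.32. C1-C5 has made 69% of its change in bond order, and C3-O8 has made 35% of its change in bond order. The two forming bonds have made 52% of their change in bond order on average. The blind forecast that the transition state would be central holds: the transition state is central.

What of the bonds that were there from the start? The old ring shows C6-C7 with a bond order of 1.48 at the transition state, C1-C6 with a bond order of 1.11 and C7-C3 with a bond order of 1.29. In the carbonyl group of partner B you find C5-O8 with a bond order of 1.33.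

Where does the electronic charge go? Partner A has given up 0.36 e of charge at the transition state, and partner B has taken up 0.36 e of charge at the transition state. The carbonyl carbon runs from 0.28 e on C5 at the reactant end of the path to 0.14 e on C5 at the transition state. The carbonyl oxygen runs from -0.39 e on O8 at the reactant end of the path to -0.54 e on O8 at the transition state.

Turn next to the frontier orbitals of the separate partners. Here the HOMO of partner A at -5.8 eV at B3LYP-D3(BJ)/def2-SVP faces the LUMO of partner B at -1.0 eV at B3LYP-D3(BJ)/def2-SVP. The gap from the HOMO of partner B to the LUMO of partner A at B3LYP-D3(BJ)/def2-SVP, 6.9 eV, is larger than the gap from the HOMO of partner A to the LUMO of partner B at B3LYP-D3(BJ)/def2-SVP, 4.8 eV.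

That leaves the energies. What follows is electronic energy at ωB97M-V/def2-TZVP on geometries from B3LYP-D3(BJ)/def2-SVP in the gas phase, with each barrier counted from the separated molecules, wherever nothing else is named. Getting each partner into its saddle-point shape has a price: the electronic distortion energy of partner B at B3LYP-D3(BJ)/def2-SVP in the gas phase, 22.8 kcal/mol, is smaller than that of partner A, 28.1 kcal/mol. Set against that price stands an electronic interaction energy of -35.3 kcal/mol between the two distorted partners at the transition state at B3LYP-D3(BJ)/def2-SVP in the gas phase. For the step as a whole, from one side of the arrow to the other, the calculation has a reaction energy of -6.6 kcal/mol at ωB97M-V/def2-TZVP//B3LYP-D3(BJ)/def2-SVP in the gas phase, in electronic energy, between the separate, relaxed molecules of the two sides.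

How high is the barrier itself? Keeping the structures of the saddle point and of the minima on both sides as B3LYP-D3(BJ)/def2-SVP gave them, the barrier in electronic energy above the separated molecules in the gas phase is 15.7 kcal/mol at B3LYP-D3(BJ)/def2-SVP, 22.5 kcal/mol at B3LYP/6-31G(d), 15.8 kcal/mol at M06-2X/6-31G(d), 20.2 kcal/mol at ωB97X-D/def2-TZVP and 17.8 kcal/mol at ωB97M-V/def2-TZVP. The blind forecast of 27.0 kcal/mol for the barrier in electronic energy above the separated molecules at ωB97M-V/def2-TZVP//B3LYP-D3(BJ)/def2-SVP in the gas phase proved 9.2 kcal/mol too high.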